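What sits at the reacting atoms? The step as drawn is `COc1ccc([C@H](C)[CH:1]=[O+:7][BH3-:4])cc1>>COc1ccc([C@H](C)[CH2:1][O:7][BH2:4])cc1`. As drawn, from left to right, this step is a hydride shift from boron to carbon in the Lewis adduct of a borane and a carbonyl compound.

What stands on the left side? It is one molecule, an aldehyde bound through its oxygen O7 to a borane. The aldehyde carbon C1 is joined to O7 by a double bond. The carbon next to C1 is a stereocentre, and it carries a methyl group and a benzene ring with a methoxy group para to the chain. Boron B4 holds three hydrogens, H4 among them. O7 bears a positive formal charge and B4 a negative one.

What stands on the right side? It is again one molecule, a neutral alkoxyborane. C1 is now a methylene carbon, with the former H4 as one of its two hydrogens, and B4 holds two hydrogens. Neither O7 nor B4 bears a formal charge.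

Which bonds differ between the two sides? H4-C1 is the new bond. B4-H4 breaks. C1-O7 drops to a single bond.

Where do the two atoms that exchange H4 stand relative to each other? B4 and C1 share no bond on either side of the step: O7 stands between them.

The geometries, the harmonic frequencies and the energies all come from one level, B3LYP-D3(BJ)/def2-SVP in the gas phase; the class is one in which one molecule becomes another; the two reaction energies told here are taken between the reactant and the product, each at its lowest located minimum, as the product side's energy less the reactant side's. A correction of +2.7 kcal/mol leads from this step's reaction energy of -36.7 kcal/mol in electronic energy to -34.0 kcal/mol with zero-point energy.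

Zero-point energy is what vibrations hold even at absolute zero; the number of molecules stays the same, so no free motion is traded for vibration: the correction comes from vibrations that have grown stiffer or softer. Over all 14,077 computed steps in which one molecule becomes another, whatever their class, none larger than 26 non-hydrogen atoms, the correction has a median of 0.0 kcal/mol, and four in five lie between -0.9 kcal/mol and +1.8 kcal/mol; so a step of no known class is estimated by its electronic reaction energy unchanged, with 1.8 kcal/mol as the margin.

Narrowed to this class (253 counted steps) the median correction is +2.6 kcal/mol and four in five fall between +2.1 kcal/mol and +2.8 kcal/mol; this step lies inside that range. Knowing the class sharpens the estimate: add 2.6 kcal/mol to the electronic reaction energy of a further step to reach the one with zero-point energy, margin 0.5 kcal/mol (how far that range reaches from its median); neither margin says how accurate a reaction energy is at this level: each measures the spread of the correction.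

On this step the coarser rule adds nothing: -36.7 kcal/mol against -34.0 kcal/mol computed, 2.7 kcal/mol apart, outside the coarser rule's margin of 1.8 kcal/mol. With the class known, -36.7 kcal/mol plus 2.6 kcal/mol comes to -34.1 kcal/mol, which leaves 0.1 kcal/mol to the computed -34.0 kcal/mol, inside the class's margin of 0.5 kcal/mol; on this step the class's rule is the closer of the two.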